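The forecaster saw the structures, the bonds that change, the level and the medium, and it saw no number of the calculation. Its starting point was the reaction as drawn: `CCOc1cc[n:8]cc1.C=C[CH2:2][Cl:4]>>C=C[CH2:2][n+:8]1ccc(OCC)cc1.[Cl-:4]`. The step drawn here, read from left to right, is a Menshutkin-type alkylation of an azine at nitrogen by an alkyl halide. Partner A is `CCOc1cc[n:8]cc1`, which bears N8, and partner B is `C=C[CH2:2][Cl:4]`, which bears C2 and Cl4. Partner A is a six-membered ring with one nitrogen and an ethoxy group on the carbon across the ring from it. The ring nitrogen is N8. In partner B, C2 carries Cl4 and stands next to a vinyl group. The N8-C2 bond forms and the C2-Cl4 bond breaks, which leaves a positive charge on the ring and a free chloride.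

The forecaster reasoned that N8 would attack C2 from the side opposite Cl4. It expected the ethoxy group to feed electron density onto N8 and to make that nitrogen a better nucleophile. The vinyl group next to C2 should delocalise the partial charges of the transition state. Chloride was expected to be a good leaving group. The forecaster concluded that these features would give a barrier under that of a plain alkyl chloride with a plain ring. For the geometry, the forecaster pictured a roughly symmetric transition state. Both partial bonds should be stretched beyond their normal lengths. The forecaster reasoned that charge separation would pull the transition state toward the product side. It concluded that the allylic position and the good leaving group would keep the transition state central.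

What does the calculation make of this? Among the frontier orbitals of the two partners, the gap from the HOMO of partner A to the LUMO of partner B at B3LYP-D3(BJ)/ma-def2-SVP (with p functions on hydrogen), 6.0 eV, is smaller than the gap from the HOMO of partner B to the LUMO of partner A at B3LYP-D3(BJ)/ma-def2-SVP (with p functions on hydrogen), 6.8 eV. The optimised transition state has a single imaginary frequency of 347i cm-1 and an angle N8-C2-Cl4 of 164° at the transition state.

How long are the two bonds at this point? The breaking bond enters with a C2-Cl4 distance of 1.85 Å at the reactant end of the path, and the transition state has a C2-Cl4 distance of 2.35 Å at the transition state. The forecast of 2.35 Å for C2-Cl4 was exactly right, which counts as a hit. The forming bond comes to an N8-C2 distance of 1.49 Å at the product end of the path, and the transition state carries an N8-C2 distance of 2.32 Å at the transition state. The forecast of 2.15 Å for N8-C2 was 0.17 Å too short.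

The next question is where the electrons have gone. The charges are IAO charges and the bond orders are of Wiberg's kind, in the IAO basis, at B3LYP-D3(BJ)/ma-def2-SVP (with p functions on hydrogen). Chlorine goes from -0.18 e on Cl4 at the reactant end of the path to -0.63 e on Cl4 at the transition state. The attacking nitrogen goes from -0.36 e on N8 at the reactant end of the path to -0.24 e on N8 at the transition state. The central carbon goes from -0.20 e on C2 at the reactant end of the path to -0.07 e on C2 at the transition state. Counted by molecule, partner A has given up 0.20 e of charge at the transition state, and partner B has taken up 0.20 e of charge at the transition state.

How far have the bonds come at the top of the path? The structure there has N8-C2 with a bond order of 0.23 at the transition state and C2-Cl4 with a bond order of 0.45. In terms of progress, N8-C2 has made 24% of its change in bond order, and C2-Cl4 has made 53% of its change in bond order. The two forming and breaking bonds have made 38% of their change in bond order on average. The blind forecast that the transition state would be central does not hold: the saddle point is early. At the transition state, C2-Cl4 is further along than N8-C2, with a synchronicity of 0.63 at the transition state. Along the path the bonds change in one stage. The motion across the top divides up as well: N8-C2 makes up 45% of the stretching of the two forming and breaking bonds in the imaginary mode, and C2-Cl4 makes up 55% of the stretching of the two forming and breaking bonds in the imaginary mode.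

That leaves the energy of the step, and one convention covers it: energies are given in free energy (low modes after Grimme, 1 M) at ωB97M-V/def2-TZVP//B3LYP-D3(BJ)/ma-def2-SVP (with p functions on hydrogen) in a conductor-like polarizable continuum model of acetonitrile, unless something else is named, and a barrier is counted from the complex of the two partners; the geometries were optimised in that medium too. The calculation assigns the step a -14.3 kcal/mol reaction energy in free energy (low modes after Grimme, 1 M) between the minima at the two ends of the path at ωB97M-V/def2-TZVP//B3LYP-D3(BJ)/ma-def2-SVP (with p functions on hydrogen) in a conductor-like polarizable continuum model of acetonitrile. How high is the barrier on the way there? Across the functionals, on the geometries optimised at B3LYP-D3(BJ)/ma-def2-SVP (with p functions on hydrogen), the saddle point's and those of the minima on both sides, the barrier in free energy (low modes after Grimme, 1 M) above the complex of the two partners in a conductor-like polarizable continuum model of acetonitrile comes to 12.7 kcal/mol at B3LYP-D3(BJ)/ma-def2-SVP (with p functions on hydrogen), 14.7 kcal/mol at B3LYP-D3(BJ)/def2-TZVP, 21.1 kcal/mol at M06-2X/def2-TZVP, 20.6 kcal/mol at ωB97X-D/def2-TZVP and 20.6 kcal/mol at ωB97M-V/def2-TZVP. The blind forecast of 21.0 kcal/mol for the barrier in free energy (low modes after Grimme, 1 M) above the complex of the two partners at ωB97M-V/def2-TZVP//B3LYP-D3(BJ)/ma-def2-SVP (with p functions on hydrogen) in a conductor-like polarizable continuum model of acetonitrile was 0.4 kcal/mol too high, which counts as a hit.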